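`C[Si](C)(C)C[C@@:5]1(F)[CH:9]=[CH:4][C:2]1=O`

What does the group on C5 do to the barrier of the ring opening `C[Si](C)(C)C[C@@:5]1(F)[CH:9]=[CH:4][C:2]1=O>>C[Si](C)(C)C/[C:5](F)=[CH:9]/[CH:4]=[C:2]=O`, when isopropyl takes the place of (trimethylsilyl)methyl?

Both reactants carry the same four-membered ring ketone, and they differ in one group. C5 bears the fluorine and the varied group, and it is bonded to the carbonyl carbon C2 and to C9, while C9 and C4 share the ring's double bond. The (trimethylsilyl)methyl member is `C[Si](C)(C)C[C@@:5]1(F)[CH:9]=[CH:4][C:2]1=O`, and the isopropyl member is `CC(C)[C@@:5]1(F)[CH:9]=[CH:4][C:2]1=O`. C2-C5 breaks, and the ring opens. C9-C5 rises to a double bond, C4-C9 drops to a single bond, and C2-C4 gains double-bond character. The products are the ketenes `C[Si](C)(C)C/C(F)=C/C=C=O` and `CC(C)/C(F)=C/C=C=O`.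

The varied group stands on C5, an atom that loses a bond. In the (trimethylsilyl)methyl member a methylene carbon links C5 to the silicon. In the isopropyl member the carbon on C5 carries two methyl groups and a hydrogen.

The forecaster reasoned that the electronic character of this attached carbon would be the difference that counts. It pictured C5 flattening and becoming electron-poor as C2-C5 stretches. A carbon-silicon bond next to C5 should then donate into the developing p orbital. The forecaster judged that the carbon-carbon and carbon-hydrogen bonds of isopropyl would do this far more weakly. It expected this help at the transition state to exceed any effect in the reactant, because the need for donation should grow as the bond breaks. The forecaster expected the (trimethylsilyl)methyl member to have the lower barrier and guessed a size for the gap.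

What follows is electronic energy at ωB97M-V/def2-TZVP on geometries from B3LYP-D3(BJ)/def2-SVP in the gas phase wherever nothing else is named, with each barrier counted from the minimum at the reactant end of the path. On the direction of the effect, the blind forecast that the (trimethylsilyl)methyl member would have the lower barrier holds: the barrier in electronic energy above the minimum at the reactant end of the path at ωB97M-V/def2-TZVP//B3LYP-D3(BJ)/def2-SVP in the gas phase for the (trimethylsilyl)methyl member, 35.8 kcal/mol, is lower than that for the isopropyl member, 37.6 kcal/mol. Turning to the size of the gap, the blind forecast of 1.5 kcal/mol for the gap by which the (trimethylsilyl)methyl member would lie below the other, both barriers taken in electronic energy above the minimum at the reactant end of the path at ωB97M-V/def2-TZVP//B3LYP-D3(BJ)/def2-SVP in the gas phase, came out 0.3 kcal/mol too small, which counts as a hit. With the exchange on C5, the barrier in electronic energy above the minimum at the reactant end of the path at ωB97M-V/def2-TZVP//B3LYP-D3(BJ)/def2-SVP in the gas phase of the (trimethylsilyl)methyl member lies 1.8 kcal/mol below that of the isopropyl member.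

Next come the two transition states. The atoms to ask about are C2 and C5, the ends of the bond that breaks. The charges are IAO charges and the bond orders are of Wiberg's kind, in the IAO basis, at B3LYP-D3(BJ)/def2-SVP. At these atoms, the two members are about the same in the charge on C2 and the charge on C5, all at the transition state. For their place along the path, the transition state is central in both members.

The step ends at the ketene, and the reaction energy in electronic energy between the minima at the two ends of the path at ωB97M-V/def2-TZVP//B3LYP-D3(BJ)/def2-SVP in the gas phase for the isopropyl member, -4.7 kcal/mol, and that for the (trimethylsilyl)methyl member, -5.3 kcal/mol, are about the same. For the geometry level itself, the calculation has a 31.8 kcal/mol barrier in electronic energy above the minimum at the reactant end of the path at B3LYP-D3(BJ)/def2-SVP in the gas phase for the (trimethylsilyl)methyl member and a 33.9 kcal/mol barrier in electronic energy above the minimum at the reactant end of the path at B3LYP-D3(BJ)/def2-SVP in the gas phase for the isopropyl member.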